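Student: What does it take for the hydroxyl and hydroperoxyl groups of `CC(O)COO` to trade places, and how near can one come from the drawing alone?

Tutor: Let us begin where a forecaster began who had only the structures. Its first thought was that both oxygen groups would have to pass over the same carbon-carbon bond in one event. The forecaster pictured each oxygen as partly bonded to both carbons at the top of the path. It reasoned that two strong carbon-oxygen bonds would have to be loosened before the new ones could pay anything back, so the barrier was expected to be very costly. The forecaster thought that neither oxygen could stabilise a bridging position. It judged the hydroperoxyl group the better leaving group and expected the secondary carbon to carry positive charge better than the primary one. The forecaster reasoned that the breaking bond to the hydroperoxyl oxygen should therefore be the shorter of its two partial bonds. It also reasoned that the swap would leave the energy close to unchanged, so nothing should pull the transition state toward either end. A central transition state was what it guessed.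

Before the numbers, read the drawing once more. In the labelled reactant `C[CH:5]([OH:6])[CH2:7][O:8]O` the hydroxyl oxygen O6 sits on C5, which also bears the methyl group. The hydroperoxyl oxygen O8 sits on the methylene carbon C7. In the product `C[CH:5]([O:8]O)[CH2:7][OH:6]` the two have changed carbons. C5-O8 forms and C7-O6 forms. C5-O6 breaks and C7-O8 breaks. The atoms C5, O6, C7 and O8 are the ones that react.

Now the geometry. The bonds that must go start from C5-O6 at 1.42 Å at the reactant end of the path and C7-O8 at 1.41 Å. The saddle point, which has a single imaginary frequency of 825i cm-1, is where the hydroperoxyl oxygen hangs between its two carbons. On the side where it arrives, the optimised structure has C5-O8 at 2.13 Å at the transition state. The forecast of 2.02 Å for C5-O8 is 0.11 Å shorter than the calculated value and counts as a hit. On the side it leaves, the same structure shows C7-O8 at 1.97 Å. As to that distance, the forecast of 1.95 Å for C7-O8 is 0.02 Å shorter than the calculated value and counts as a hit. The hydroxyl oxygen is held by C7-O6 at 1.84 Å and C5-O6 at 1.93 Å.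

Lengths tell where the atoms are; how far each bond has changed is a separate question. A word on conventions: the charges are IAO charges and the bond orders are of Wiberg's kind, in the IAO basis. For the two bonds that break, C5-O6 stands at 60% of its change in bond order at the transition state, and C7-O8 stands at 67% of its change in bond order. For the two that form, C5-O8 stands at 28% of its change in bond order, while C7-O6 stands at 46% of its change in bond order. For the hydroperoxyl oxygen alone, at the transition state, C7-O8 is further along than C5-O8. Over the whole set, on average the four forming and breaking bonds stand at 50% of their change in bond order at the transition state. That brings us to where the saddle point lies between the two ends: the blind forecast that the transition state would be central holds: this is a central transition state.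

What remains is the height, and here the energies need their convention: what follows is electronic energy at B3LYP-D3(BJ)/def2-SVP in the gas phase wherever nothing else is named, with each barrier counted from the minimum at the reactant end of the path. The two ends of the path are separated by a reaction energy of -1.1 kcal/mol in electronic energy between the minima at the two ends of the path at B3LYP-D3(BJ)/def2-SVP in the gas phase. Two further functionals were applied to the same geometries. One yields an 89.3 kcal/mol barrier in electronic energy above the minimum at the reactant end of the path at M06-2X/def2-TZVP//B3LYP-D3(BJ)/def2-SVP in the gas phase. The other yields an 83.4 kcal/mol barrier in electronic energy above the minimum at the reactant end of the path at ωB97M-V/def2-TZVP//B3LYP-D3(BJ)/def2-SVP in the gas phase. At the level of the geometries themselves the climb comes out as an 80.4 kcal/mol barrier in electronic energy above the minimum at the reactant end of the path at B3LYP-D3(BJ)/def2-SVP in the gas phase. The blind forecast of 62.0 kcal/mol for the barrier in electronic energy above the minimum at the reactant end of the path at B3LYP-D3(BJ)/def2-SVP in the gas phase lies 18.4 kcal/mol under the calculated value.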